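Begin with what the drawing hands you: `c1(sc2[c:1]([O-:5])nc(nc2n1)SCc1cc(Oc2ccccc2)ccc1)N.[CH3:3][Br:4]>>s1c(N)nc2c1[c:1]([O:5][CH3:3])nc(SCc1cccc(c1)Oc1ccccc1)n2.[Br-:4]`. In the substrate, O5 carries a formal negative charge and sits on the ring carbon C1. C1 stands between a ring nitrogen and a ring carbon that bears sulfur. In the bromomethane, C3 carries three hydrogens and Br4. Which bonds have to change? O5-C3 forms and C3-Br4 breaks.

In kind, the step is a halide displacement at carbon by an aryloxide.

What would you expect from these structures alone? The forecaster reasoned that the negative charge was spread over O5, the ring nitrogens and the fused ring. The forecaster judged O5 to be a weakly basic oxygen. The forecaster expected the transition state slightly above the separated reactants in electronic energy. Bringing two species together should add a further cost in free energy. The forecaster inferred its barrier from those two items. The forecaster pictured a transition state only moderately early. Lengths for O5-C3 and C3-Br4 should reflect that picture.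

Now you can look at the calculation, one picture at a time. In the reactant you find C3-Br4 at 1.96 Å at the start of the path. The saddle point has lengths of 2.00 Å for O5-C3 and 2.39 Å for C3-Br4 in the transition structure. The product side shows an O5-C3 length of 1.45 Å at the path's end.

On the distance to oxygen, the blind guess of 2.00 Å for O5-C3 in the transition structure came out right to the printed digit. The forecast of 2.28 Å for C3-Br4 lay 0.11 Å too short.

What do the bonds look like at that saddle point? For this question, GFN2-xTB yielded both the charges and the Wiberg bond orders. You find O5-C3 with a bond order of 0.32 at the saddle point, C3-Br4 with a bond order of 0.59 and C1-O5 with a bond order of 1.41.

Which partner gives electrons? The substrate has given up charge at the saddle point, and the bromomethane has taken up charge at the transition state.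

So how high is the climb? The neural network potential OrbMol v2 produced structures and energies. For the energies, barriers count from the separated molecules, as gas-phase free energy (Grimme's treatment of low modes, 298 K, 1 atm), where nothing else is named. The calculation arrives at a 17.1 kcal/mol barrier. The blind forecast of 14.0 kcal/mol for the barrier lay 3.1 kcal/mol too low. A single initial conformer stands behind the barrier.

And where does the step finish? The two sides differ by a reaction energy of 3.6 kcal/mol, between the separate, relaxed molecules of both sides. The potential was fitted to ωB97M-V/def2-TZVPD. In a polar solvent, which stabilises the halide ion, such an alkylation as a rule runs downhill; the uphill reaction energy holds for the gas phase.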